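`O[C@H:13]1[CH2:3]N[C@H:8]1[CH:7]=[O:1]` is the starting structure of the first reaction, and `C[C:4](=[O:5])[C:6](C)=[CH2:10]` is that of the second reaction. Notes on each, beginning with the ring. The molecule of the first reaction is a saturated four-membered ring with one nitrogen in it. Walking round it: C13 carries a hydroxyl group and one hydrogen; C3 is a methylene carbon, and H3 is one of its two hydrogens; then comes the ring nitrogen with its own hydrogen; then C8, which carries one hydrogen and the aldehyde group and is bonded back to C13. In the aldehyde group the carbon is C7 and the oxygen is O1. C13 and C8 are both drawn with a defined configuration.

The molecule of the second reaction has no ring. It is an open chain with a ketone group in it. C4 is the carbonyl carbon, double-bonded to O5, and it carries a methyl group. Its other neighbour is C6, which carries a methyl group of its own and a double bond to the methylene end, C10. Read along the chain, that gives O5, C4, C6, C10, with double, single and double bonds in turn.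

The first reaction ends at `O[CH:13]=[CH:3]N[CH:8]=[CH:7][OH:1]`. That is an open chain. Read from one end: a hydroxyl oxygen on C13, a double bond to C3, the nitrogen with its hydrogen, C8, a double bond to C7, and O1 with the former H3 on it. C13-C8 breaks, and the ring is gone. C3-H3 breaks and O1-H3 forms: H3 moves from the ring methylene carbon to the aldehyde oxygen. C13-C3 rises to a double bond, C8-C7 rises to a double bond, and C7-O1 drops to a single bond. The aldehyde group has disappeared, and a second hydroxyl group stands in its place, on a carbon of a carbon-carbon double bond. The nitrogen keeps both its carbon neighbours and its hydrogen. The reacting atoms are C3, H3, O1, C7, C8 and C13, and at the transition state they form a ring of six atoms.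

The second reaction ends at `C[C:4]1=[C:6](C)[CH2:10][O:5]1`. Here a four-membered ring holds O5, C4, C6 and C10. C10-O5 forms, and that is the one new bond; nothing breaks as drawn. C6-C10 drops to a single bond, C4-O5 drops to a single bond, and C4-C6 rises to a double bond. The double bond of the product sits inside the ring, between the two carbons that carry the methyl groups. C10 keeps its two hydrogens, and each methyl group stays on its carbon. At the transition state the reacting atoms, C4, O5, C10 and C6, form a ring of four atoms.

Now the two drawings next to each other. Each has a four-membered ring somewhere: at the start of the first reaction and at the end of the second reaction. The first reaction opens its ring, and the second reaction closes one. In both, a carbonyl group at the start has disappeared at the end, and its oxygen ends on single bonds alone. Two bonds break and one forms in the first reaction; one forms and none breaks in the second reaction. The first reaction has a ring nitrogen and two oxygens, the second reaction one oxygen, two methyl groups and no nitrogen.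

For the ring opening and the ring closure as drawn, in the first reaction a hydrogen is among the atoms whose bonds form or break, in the second reaction none is; both start from one molecule and end as one; the two are paired because their electronic barriers lie within 5.0 kcal/mol, their heavy atoms within three, they share no molecule and are not of one class. In the ring opening the hydrogens sit on C13, C3, C8 and C7, on the hydroxyl oxygen and on the ring nitrogen. In the ketone they sit on the two methyl groups and on C10.

Each barrier is counted from the minimum at the reactant end of the path; all stand at ωB97M-V/def2-TZVP on geometries from B3LYP-D3(BJ)/def2-SVP in the gas phase. A frequency calculation at B3LYP-D3(BJ)/def2-SVP gives the zero-point and thermal terms; the temperature is 298.15 K. From electronic energy to free energy, the first reaction's barrier in kcal/mol reads 55.4 (electronic energy), 52.5 (zero-point energy added), 52.2 (enthalpy), 52.8 (free energy, harmonic, 1 atm), 52.7 (free energy, low modes after Grimme, 1 M). For the second reaction, in kcal/mol: 54.4 in electronic energy, 53.1 with zero-point energy, 53.0 as an enthalpy, 53.2 as a free energy (harmonic, 1 atm), 53.1 as a free energy (low modes after Grimme, 1 M). A move of the standard state from 1 atm to 1 M changes neither free-energy barrier: one species goes in and one saddle point comes out in each reaction. Apart from the standard state, the last step moves the first reaction's barrier by about 0.0 and the second's by about -0.1 kcal/mol: the low modes' treatment after Grimme.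

The two barriers lie within 1.0 kcal/mol of each other at both ends of the series, in electronic energy and in free energy (low modes after Grimme, 1 M). Zero-point energy changes the first reaction's barrier less the second's by -1.6, the step to enthalpy by -0.2, the step to free energy by +0.4 and the last step by 0.0 kcal/mol: -1.4 kcal/mol in all, from +1.0 kcal/mol in electronic energy to -0.4 kcal/mol in free energy (low modes after Grimme, 1 M); a plus raises the first reaction's barrier against the second's. Of the four steps zero-point energy moves the gap most; in 74 of every 100 pairs of this kind (a hydrogen at the changing bonds in one reaction alone; both from one molecule to one) chosen as this one is, computed alike, in which one step leads at all, the same step leads. Zero-point energy shifts the first reaction's barrier by -2.9 and the second reaction's by -1.3 kcal/mol; the lower of the two steps is the first reaction's.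

In the ring opening as drawn, C3-H3 is the bond that breaks at the ring methylene carbon, between C13 and the ring nitrogen. Counted off the drawings, the first reaction has seven bonds to hydrogen at its start and the second eight. The first reaction has seven modes above 2,500 cm-1 in the reactant and six at the saddle point; the second has eight and eight; in both the first count equals the number of bonds to hydrogen atoms; the first reaction has one such mode fewer at its saddle point and one bond to hydrogen that breaks, C3-H3; the second reaction has none fewer and none that breaks. Of the two zero-point steps the modes above 2,500 cm-1 give -3.9 in the first reaction and -0.4 kcal/mol in the second, the lower in the first reaction; all other modes together give +1.0 in the first and -0.9 kcal/mol in the second. In this pair, as in 79 of 100 of its kind, the lower zero-point step is that of the reaction with a hydrogen among the atoms whose bonds form or break; here every pair of the kind is counted, whichever step leads, and only the two zero-point steps are compared. Stretches of bonds to hydrogen make up the modes above 2,500 cm-1; the first reaction's saddle point has one such stretch fewer than the reactant, that of the bond to hydrogen that breaks, and that stretch's zero-point energy comes off the barrier; all other modes together close again 1.9 kcal/mol of the gap of 3.5 kcal/mol that the modes above 2,500 cm-1 put between the two zero-point steps.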